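Start with what the forecaster could see, and what stayed hidden. It had the drawn reaction, `C[CH2:2][NH:7][C:9](O)(O)[OH:1]>>O[C:9](O)=[NH:7].C[CH2:2][OH:1]`, the list of bonds that change, and the method and medium; it had no computed number. You can read the same things off the drawing. The reactant `C[CH2:2][NH:7][C:9](O)(O)[OH:1]` carries an ethyl group on N7, and N7 is bonded to C9, which bears three hydroxyl groups. One of those oxygens is O1. In the products, `[NH:7]=[C:9](O)O` and `C[CH2:2][OH:1]`, the ethyl carbon C2 sits on O1. So C2-O1 forms, C2-N7 breaks, C9-O1 breaks, and C9-N7 rises to a double bond. The reacting atoms C2, N7, C9 and O1 make a ring of four atoms at the transition state.

What did the forecaster make of this? The forecaster reasoned that a saturated carbon handed from nitrogen to oxygen inside so small a ring could not use the linear backside approach of an ordinary substitution. It thought that the nitrogen would be a poor leaving group. The forecaster argued that the two remaining hydroxyl groups on C9 should help somewhat as O1 departs, and that the coming double bond should pull the step forward. It still expected a costly step. For the geometry, the forecaster expected C2-O1 to be stretched beyond a normal single bond, as for a carbon passed between two heteroatoms. It guessed that C9-O1 would also be clearly stretched, though somewhat less advanced. The forecaster pictured breaking and forming as going roughly evenly, and it expected a saddle point midway along the path.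

Now to the computed structure, bond by bond. Where does the new bond stand? The optimised saddle point has C2-O1 at 2.00 Å at the transition state, on its way to C2-O1 at 1.43 Å at the product end of the path. The blind forecast of 2.05 Å for C2-O1 at the transition state is 0.05 Å longer than the calculated value and counts as a hit. Next, the bond from C9 to the departing oxygen. It starts as C9-O1 at 1.40 Å at the reactant end of the path, and the saddle point shows C9-O1 at 1.53 Å at the transition state. For this length, the forecast of 1.95 Å for C9-O1 is 0.42 Å longer than the calculated value. The third bond of the ring goes from C2-N7 at 1.46 Å at the reactant end of the path to C2-N7 at 2.34 Å at the transition state.

How high is the climb? A word on conventions: energies are given in electronic energy at ωB97M-V/def2-TZVP//B3LYP-D3(BJ)/def2-SVP in the gas phase, unless something else is named, and a barrier is counted from the minimum at the reactant end of the path. In the calculation, keeping the structures of the saddle point and of the minima on both sides as B3LYP-D3(BJ)/def2-SVP gave them, the barrier in electronic energy above the minimum at the reactant end of the path in the gas phase is 91.0 kcal/mol at B3LYP-D3(BJ)/def2-SVP, 95.8 kcal/mol at M06-2X/def2-TZVP and 92.1 kcal/mol at ωB97M-V/def2-TZVP. On the height, then: the blind forecast of 58.0 kcal/mol for the barrier in electronic energy above the minimum at the reactant end of the path at ωB97M-V/def2-TZVP//B3LYP-D3(BJ)/def2-SVP in the gas phase lies 34.1 kcal/mol under the calculated value.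

How far along has each bond come when you stand at the top? You need one more convention: bond orders are Wiberg bond orders in the IAO basis and charges are IAO charges, at B3LYP-D3(BJ)/def2-SVP. By that count, C2-N7 has covered 62% of the way to its product bond order at the transition state, while C2-O1 has covered 40% of the way to its product bond order and C9-O1 has covered 25% of the way to its product bond order. You can also take them as a group: on average the three forming and breaking bonds stand at 42% of their change in bond order. As to where the saddle point lies on the path, the blind forecast that the transition state would be central holds: the saddle point is central.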